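What is the barrier of the step `C[S@:8](=[O:4])[CH2:1]/[CH:7]=[CH:5]/c1ccco1>>C[S:8][O:4][C@H:5](c1ccco1)[CH:7]=[CH2:1]`, and how does the quoted number vary with level of theory and medium?

In the reactant, S8 carries a methyl group and the oxygen O4, and it is bonded to the methylene carbon C1. C1 is joined to C7, and C7 is double-bonded to C5, which bears the furan ring. In the product, O4 sits on C5, the furan ring stays on C5, S8 keeps its methyl group, and C7 and C1 form a terminal vinyl group. So C5-O4 forms, C1-S8 breaks, C7-C1 rises to a double bond, and C5-C7 and S8-O4 each drop to a single bond. At the transition state the reacting atoms form a ring of five atoms. The step drawn here, read from left to right, is a [2,3]-sigmatropic rearrangement of an allylic sulfoxide or selenoxide (the Mislow-Evans type).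

The forecaster reasoned that the reactant gained stabilization from conjugation between the furan ring and the double bond. It thought that the product would lose this conjugation, since the new double bond would be a terminal vinyl. The forecaster also argued that a weak sulfur-oxygen single bond would be a poor replacement for a strong sulfur-oxygen double bond. The step should therefore be uphill. The forecaster reasoned that the furan ring would ease bond formation at C5 by supporting charge separation. Against this, the loss of conjugation should begin at the saddle point, and the uphill character should push that saddle late and higher. Figures for the barrier and the reaction energy could then be guessed.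

Now for the energies. Energies are given in electronic energy at ωB97M-V/def2-TZVP//B3LYP-D3(BJ)/def2-SVP in the gas phase, unless something else is named, and a barrier is counted from the reactant at its lowest located minimum. The calculation finds a 25.8 kcal/mol barrier in electronic energy above the reactant at its lowest located minimum at ωB97M-V/def2-TZVP//B3LYP-D3(BJ)/def2-SVP in the gas phase. On the height of the saddle point: the blind forecast of 23.0 kcal/mol for the barrier in electronic energy above the reactant at its lowest located minimum at ωB97M-V/def2-TZVP//B3LYP-D3(BJ)/def2-SVP in the gas phase came out 2.8 kcal/mol too low.

The next question is how far the number moves between levels. With the saddle point and the minima on both sides kept as optimised at B3LYP-D3(BJ)/def2-SVP, the barrier in electronic energy above the reactant at its lowest located minimum in the gas phase comes to 12.6 kcal/mol at B3LYP-D3(BJ)/def2-SVP, 20.0 kcal/mol at M06-2X/6-311+G(d,p), 16.7 kcal/mol at PBE0-D3(BJ)/def2-SVP, 23.9 kcal/mol at PBE0-D3(BJ)/def2-TZVP and 25.8 kcal/mol at ωB97M-V/def2-TZVP. Three shifts can be stated from the level that supplied the geometries. In electronic energy in the gas phase, the change from B3LYP-D3(BJ)/def2-SVP to M06-2X/6-311+G(d,p)//B3LYP-D3(BJ)/def2-SVP raises the barrier, counted from the reactant at its lowest located minimum, by 7.4 kcal/mol. Next, in electronic energy in the gas phase, the change from B3LYP-D3(BJ)/def2-SVP to PBE0-D3(BJ)/def2-SVP//B3LYP-D3(BJ)/def2-SVP raises the barrier, counted from the reactant at its lowest located minimum, by 4.1 kcal/mol. Third, in electronic energy in the gas phase, the change from B3LYP-D3(BJ)/def2-SVP to PBE0-D3(BJ)/def2-TZVP//B3LYP-D3(BJ)/def2-SVP raises the barrier, counted from the reactant at its lowest located minimum, by 11.3 kcal/mol.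

The medium comes last, with four continuum models to go through. Going from the gas phase to a conductor-like polarizable continuum model of acetonitrile at B3LYP-D3(BJ)/def2-SVP, in electronic energy, raises the barrier, counted from the reactant at its lowest located minimum, by 3.0 kcal/mol. Likewise, going from the gas phase to the SMD (solvation model based on density) continuum model of acetonitrile at B3LYP-D3(BJ)/def2-SVP, in electronic energy, raises the barrier, counted from the reactant at its lowest located minimum, by 2.5 kcal/mol. For the third model, going from the gas phase to a conductor-like polarizable continuum model of toluene at B3LYP-D3(BJ)/def2-SVP, in electronic energy, raises the barrier, counted from the reactant at its lowest located minimum, by 1.6 kcal/mol. For the fourth, going from the gas phase to the SMD (solvation model based on density) continuum model of toluene at B3LYP-D3(BJ)/def2-SVP, in electronic energy, raises the barrier, counted from the reactant at its lowest located minimum, by 1.4 kcal/mol.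

That leaves the question of where the step leads. The path ends with a reaction energy in electronic energy between the minima at the two ends of the path at B3LYP-D3(BJ)/def2-SVP in the gas phase that comes to -1.0 kcal/mol. Its counterpart is a reaction energy in electronic energy between the minima at the two ends of the path at ωB97M-V/def2-TZVP//B3LYP-D3(BJ)/def2-SVP in the gas phase that comes to 6.2 kcal/mol. The calculation adds a reaction energy in electronic energy between the separate, relaxed molecules of the two sides at ωB97M-V/def2-TZVP//B3LYP-D3(BJ)/def2-SVP in the gas phase that comes to 6.2 kcal/mol. The blind forecast of 7.0 kcal/mol for the reaction energy in electronic energy between the separate, relaxed molecules of the two sides at ωB97M-V/def2-TZVP//B3LYP-D3(BJ)/def2-SVP in the gas phase came out 0.8 kcal/mol too high, which counts as a hit.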